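Let us stand at the reactant end of the path, with each partner as drawn, and put the whole step on the board: `Fc1cc(F)cc([C:5]#[N+:9][S-:3])c1.CS[CH:8]=[CH2:2]>>CS[C@H:8]1[S:3][N:9]=[C:5](c2cc(F)cc(F)c2)[CH2:2]1`. The step drawn here, read from left to right, is a 1,3-dipolar cycloaddition of a nitrile sulfide to an alkene.

Take the left-hand partner, `Fc1cc(F)cc([C:5]#[N+:9][S-:3])c1`. C5 carries a phenyl ring with two fluorines, and C5 is triply bonded to N9. N9 has the formal positive charge, and S3, the atom at the end of that chain, has the formal negative charge. N9 sits between C5 and S3. The other partner is `CS[CH:8]=[CH2:2]`. Its double bond joins C2, a methylene end, to C8, and C8 carries the methylthio group.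

Now we look across the arrow to `CS[C@@H:8]1[CH2:2][C:5](c2cc(F)cc(F)c2)=[N:9][S:3]1`. That molecule holds a five-membered ring with one nitrogen and one sulfur in it. Going round it, we meet C8, S3, N9, C5 and C2, and then C8 again. Two bonds form: C5-C2 and S3-C8. On the right of the arrow, C2-C8 drops to a single bond, and C5-N9 is drawn double. S3 ends up bonded to both N9 and C8. C8 keeps its methylthio group, gains a place in the ring and is drawn as a stereocentre, and C5 keeps its phenyl ring with two fluorines.

A word on conventions: energies are given in electronic energy at B3LYP-D3(BJ)/def2-SVP in the gas phase, unless something else is named, and a barrier is counted from the complex of the two partners, and the bond orders are of Wiberg's kind, in the IAO basis.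

We keep our eyes on C5-C2 and S3-C8 from here on, and we read them at the start of the stretch. At 2% of the stretch of the path in which the bonds change the electronic energy at B3LYP-D3(BJ)/def2-SVP in the gas phase is 7.5 kcal/mol above the complex of the two partners, with C5-C2 at 2.64 Å (bond order 0.06), S3-C8 at 3.24 Å (0.05).

Do C5-C2 and S3-C8 change together or one after the other? Along the path C5-C2 changes before S3-C8. C5-C2 is half changed at 38% of the stretch of the path in which the bonds change, and S3-C8 is half changed at 55% of that stretch. The path has a single stage.

Where does the transition state lie along the changes in C5-C2 and S3-C8? The transition state comes at 28% of the stretch of the path in which the bonds change, and judged by how far the bond changes have come, the transition state is early.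

How high is that saddle point, with C5-C2 and S3-C8 as they stand there? The calculation gives an 11.0 kcal/mol barrier in electronic energy above the complex of the two partners at B3LYP-D3(BJ)/def2-SVP in the gas phase. Right beside it, on that same geometry of C5-C2 and S3-C8, stands a 14.6 kcal/mol barrier in electronic energy above the complex of the two partners at ωB97M-V/def2-TZVP//B3LYP-D3(BJ)/def2-SVP in the gas phase.

Now we go on along the path and look again at C5-C2 and S3-C8. At 99% of the stretch of the path in which the bonds change the electronic energy at B3LYP-D3(BJ)/def2-SVP in the gas phase is 30.2 kcal/mol below the complex of the two partners, with C5-C2 at 1.53 Å (bond order 0.98), S3-C8 at 2.06 Å (0.85). At 99% of that stretch the path is not yet at its end: the energy there lies 6.0 kcal/mol above the minimum at the product end of the path. On the board goes a -36.2 kcal/mol reaction energy in electronic energy between the minima at the two ends of the path at B3LYP-D3(BJ)/def2-SVP in the gas phase. For steps of this kind the more reliable ωB97M-V/def2-TZVP puts the reaction energy about 10 kcal/mol lower than B3LYP-D3(BJ)/def2-SVP does, which would make it about -46 kcal/mol for this step.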